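`C[N+:3]([B-:2](F)(F)[CH2:1][CH:6]=[CH2:8])=[CH2:4]`

How much does the group on N3 matter when an allyl group moves from boron to carbon? Here is the methyl member as drawn: `C[N+:3]([B-:2](F)(F)[CH2:1][CH:6]=[CH2:8])=[CH2:4]>>C[N:3]([B:2](F)F)[CH2:4][CH2:8][CH:6]=[CH2:1]`. The isopropyl partner is `[CH2:8]=[CH:6][CH2:1][B-:2](F)(F)[N+:3](=[CH2:4])C(C)C`, the same molecule with one group swapped on N3.

Read the drawing from the boron end. B2 carries two fluorines, N3 and the allyl chain through C1. C1 is joined to C6, and C6 is double-bonded to C8. N3 is double-bonded to C4 and also carries the varied group. C8-C4 forms and C1-B2 breaks. C8-C6 drops to a single bond, C6-C1 rises to a double bond, and N3-C4 drops to a single bond. The allyl group arrives on C4 turned round, while N3 stays bonded to B2 and B2 keeps both fluorines.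

The change sits on N3. That atom belongs to neither of the two bonds that form or break, yet it is bonded to both B2 and C4, the atoms where they do. Does the barrier move, and by how much? Does the bond at boron answer the swap, or the bond at C4, or both? And does the end of the step shift?

For the energies, the level is ωB97M-V/def2-TZVP//B3LYP-D3(BJ)/def2-SVP in the gas phase, the energies are given in electronic energy and a barrier is counted from the reactant at its lowest located minimum, unless something else is named. Now the barrier of the step: in the calculation, going from the isopropyl member to the methyl member lowers the barrier in electronic energy above the reactant at its lowest located minimum at ωB97M-V/def2-TZVP//B3LYP-D3(BJ)/def2-SVP in the gas phase by 1.7 kcal/mol, from 16.8 kcal/mol to 15.1 kcal/mol. The method used for the geometries has its own pair of barriers: the barrier in electronic energy above the reactant at its lowest located minimum at B3LYP-D3(BJ)/def2-SVP in the gas phase for the isopropyl member, 12.5 kcal/mol, is higher than that for the methyl member, 11.4 kcal/mol.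

Now the two transition states. The charges are IAO charges and the bond orders are of Wiberg's kind, in the IAO basis, at B3LYP-D3(BJ)/def2-SVP. Each member holds its reacting atoms in a ring of six atoms, in a boat shape.

N3 is bonded to B2. The bond to ask about now is C1-B2. In the optimised structures, C1-B2 at the transition state of the isopropyl member, 1.95 Å, is longer than that bond at the transition state of the methyl member, 1.89 Å. N3 is bonded to C4 as well. The next bond to ask about is C8-C4, and with it the charges on the reacting atoms. Across the pair, the two members are about the same in the C8-C4 distance, the charge on C8, the charge on C1, the charge on B2 and the charge on C4, all at the transition state.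

How evenly do the two bonds change in the isopropyl member? There, at the transition state of the isopropyl member, C8-C4 and C1-B2 are about equally far along. Where does the saddle point sit on the path? In the calculation, the transition state is central in both members.

Then the end of the step, the product `C=CCCN(C)B(F)F` and its isopropyl partner `C=CCCN(B(F)F)C(C)C`: the reaction energy in electronic energy between the reactant and the product, each at its lowest located minimum at ωB97M-V/def2-TZVP//B3LYP-D3(BJ)/def2-SVP in the gas phase for the isopropyl member, -25.1 kcal/mol, and that for the methyl member, -25.5 kcal/mol, are about the same.

Does the barrier go along with the C1-B2 distance in this pair?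

In this pair the lower barrier in electronic energy above the reactant at its lowest located minimum at ωB97M-V/def2-TZVP//B3LYP-D3(BJ)/def2-SVP in the gas phase goes with the shorter C1-B2 distance at the transition state.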